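Let us begin with what the forecaster could see: the structures, the bonds that change, the level and the medium. It saw nothing of the calculation's numbers. So we put the same thing on the board and look at it the same way. Here is the step: `CCO[C:8]1=[CH:4][C@@H:7](c2ccccc2)[N:2]=[N:9][CH2:6]1>>CCO[C:8](/[CH:4]=[CH:7]\c1ccccc1)=[CH2:6].[N:2]#[N:9]`.

As drawn, from left to right, this step is a retro-Diels-Alder loss of dinitrogen from a 3,6-dihydropyridazine to a diene.

The ring holds six atoms. Going round it, we meet C8 with the ethoxy group, then C4, then C7 with the phenyl group, then N2, N9 and the methylene carbon C6. We can read the changes straight off the drawing. C7-N2 and C6-N9 break, and C4-C8 drops to a single bond. C7-C4 and C8-C6 each rise to a double bond, and N9-N2 becomes the triple bond of the departing nitrogen molecule.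

Now we follow the forecaster. The forecaster reasoned that the loss of the nitrogen molecule should make the step strongly downhill. It expected an early transition state, with both breaking bonds only moderately stretched. The forecaster argued that the phenyl group on C7 should delocalize the character developing at that carbon. The ethoxy group on C8 should help C6 less directly, the forecaster judged. So C7-N2 was expected to stretch further, and C6-N9 was expected to stay shorter. The forecaster thought that the great stability of the leaving molecule should make the loss fairly easy. It reasoned that two sigma bonds would still have to weaken, and it expected the barrier to carry that cost.

Now we turn to the calculation. The path runs in one stage.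

Take the carbon with the phenyl group: the optimised structures have a C7-N2 distance of 1.52 Å at the reactant end of the path and a C7-N2 distance of 1.87 Å at the transition state. The forecast of 2.15 Å for C7-N2 came out 0.28 Å too long.

On the methylene side, the calculation has a C6-N9 distance of 1.50 Å at the reactant end of the path and a C6-N9 distance of 1.79 Å at the transition state. The forecast of 1.95 Å for C6-N9 came out 0.16 Å too long.

Next we ask how far the bonding has moved, and we need a convention for that. By bond order is meant the Wiberg bond order in the IAO basis, by charge the IAO charge, at B3LYP-D3(BJ)/def2-SVP. The two breaking bonds show C7-N2 with a bond order of 0.55 at the transition state and C6-N9 with a bond order of 0.63. Among the carbons we find C7-C4 with a bond order of 1.25, C8-C6 with a bond order of 1.20 and C4-C8 with a bond order of 1.51. The departing nitrogens have N9-N2 with a bond order of 2.33.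

How far along are the two breaking bonds? C7-N2 has made 40% of its change in bond order, and C6-N9 has made 35% of its change in bond order. The two breaking bonds have made 37% of their change in bond order on average, with a synchronicity of 0.92 at the transition state. The blind forecast that the transition state would be early holds: the saddle point is early.

That leaves the energies, so we write the convention on the board. Unless something else is named, an energy here is an electronic energy at ωB97M-V/def2-TZVP on geometries from B3LYP-D3(BJ)/def2-SVP in the gas phase, and a barrier is counted from the minimum at the reactant end of the path. The step comes with a -40.1 kcal/mol reaction energy in electronic energy between the minima at the two ends of the path at ωB97M-V/def2-TZVP//B3LYP-D3(BJ)/def2-SVP in the gas phase.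

The height of the pass is the last thing we ask about. Keeping the structures of the saddle point and of the minima on both sides as B3LYP-D3(BJ)/def2-SVP gave them, the barrier in electronic energy above the minimum at the reactant end of the path in the gas phase is 9.3 kcal/mol at B3LYP-D3(BJ)/def2-SVP, 8.1 kcal/mol at B3LYP/6-31G(d), 11.8 kcal/mol at PBE0-D3(BJ)/def2-TZVP, 13.7 kcal/mol at ωB97X-D/def2-TZVP and 13.2 kcal/mol at ωB97M-V/def2-TZVP. The blind forecast of 27.0 kcal/mol for the barrier in electronic energy above the minimum at the reactant end of the path at ωB97M-V/def2-TZVP//B3LYP-D3(BJ)/def2-SVP in the gas phase came out 13.8 kcal/mol too high.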